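What do the two paths share? Everything they start from: the azide `COC(=O)C[N:8]=[N+:1]=[N-:9]` and the alkyne `FC[C:2]#[CH:6]`. In the azide the three nitrogens form a chain, N8, N1, N9; N8 carries the methylene end that leads on to the ester group, and N9 is the terminal atom. In the alkyne, C2 and C6 are joined by the triple bond; C2 carries the fluoromethyl group and C6 a hydrogen. Both paths end in a five-membered ring that holds all three nitrogens and both alkyne carbons.

What has to be settled is which nitrogen meets which carbon. Two pairings exist, and the drawings deserve a careful reading. One is `COC(=O)C[N:8]=[N+:1]=[N-:9].FC[C:2]#[CH:6]>>COC(=O)C[n:8]1[n:1][n:9][cH:6][c:2]1CF`: N8-C2 forms and N9-C6 forms, and the fluoromethyl group ends up on the ring carbon bonded to the substituted nitrogen. This is the path named substituted carbon at substituted nitrogen. The other is `COC(=O)C[N:8]=[N+:1]=[N-:9].FC[C:2]#[CH:6]>>COC(=O)C[n:8]1[n:1][n:9][c:2](CF)[cH:6]1`: N8-C6 forms and N9-C2 forms, and the fluoromethyl group ends up on the ring carbon bonded to the terminal nitrogen. This is the path named substituted carbon at terminal nitrogen.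

Three things are open. How far has each new bond come at the transition state? Does one bond of a pair run ahead of its partner? How high is each barrier, and does the gap between them amount to anything?

A yardstick is needed for the bonds: by bond order is meant the Wiberg bond order in the IAO basis, by charge the IAO charge, at B3LYP-D3(BJ)/def2-SVP. Take the path that joins N8 to C2. N8-C2 has made 21% of its change in bond order at the transition state of the substituted carbon at substituted nitrogen path, and N9-C6 has made 24% of its change in bond order. Do these two figures amount to a genuine difference in timing? N9-C6 and N8-C2 are about equally far along at the transition state of the substituted carbon at substituted nitrogen path.

The rival pairing gets the same test. N8-C6 has made 23% of its change in bond order at the transition state of the substituted carbon at terminal nitrogen path, and N9-C2 has made 20% of its change in bond order. Is the reading the same here? At the transition state of the substituted carbon at terminal nitrogen path, N8-C6 and N9-C2 are about equally far along. Where do these saddle points stand between the starting molecules and the ring? The transition state is early in both paths.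

The height of each saddle point is still open, and an energy scale has to be stated. The level is ωB97M-V/def2-TZVP//B3LYP-D3(BJ)/def2-SVP in the gas phase, the energies are given in electronic energy and a barrier is counted from the separated molecules, unless something else is named. What barrier does each path have? The barrier in electronic energy above the separated molecules at ωB97M-V/def2-TZVP//B3LYP-D3(BJ)/def2-SVP in the gas phase on the substituted carbon at terminal nitrogen path, 17.2 kcal/mol, and that on the substituted carbon at substituted nitrogen path, 17.7 kcal/mol, are about the same. Does that difference carry any weight? The barrier in electronic energy above the separated molecules at ωB97M-V/def2-TZVP//B3LYP-D3(BJ)/def2-SVP in the gas phase of the substituted carbon at substituted nitrogen path and that of the substituted carbon at terminal nitrogen path lie 0.5 kcal/mol apart, which counts as about the same. Can a name then be put to either path? The substituted carbon at terminal nitrogen path and the substituted carbon at substituted nitrogen path lie too close to name a winner.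

What can tell the two transition states apart? Start at the nitrogens. The two paths are about the same in the charge on N8 and the charge on N9, all at the transition state. The two alkyne carbons trade partners between the paths, and each needs its own number. The path with N8-C6 shows a charge of -0.18 e on C6 at the transition state of the substituted carbon at terminal nitrogen path and a charge of -0.06 e on C2. The path with N8-C2 shows a charge of -0.21 e on C6 at the transition state of the substituted carbon at substituted nitrogen path and a charge of -0.03 e on C2.

And what of the two rings themselves, set against the starting molecules? The reaction energy in electronic energy between the separate, relaxed molecules of the two sides at ωB97M-V/def2-TZVP//B3LYP-D3(BJ)/def2-SVP in the gas phase on the substituted carbon at terminal nitrogen path, -76.4 kcal/mol, is higher than that on the substituted carbon at substituted nitrogen path, -77.7 kcal/mol. One check remains: what do the barriers look like at the level that produced the geometries? The barrier in electronic energy above the separated molecules at B3LYP-D3(BJ)/def2-SVP in the gas phase on the substituted carbon at terminal nitrogen path, 11.5 kcal/mol, and that on the substituted carbon at substituted nitrogen path, 11.0 kcal/mol, are about the same.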